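`N[CH:9]1[N:8]=[CH:2]O[NH:7]1`

An amino group on C9 and the ring oxygen on C2 are the groups that stand at the reacting atoms of `N[CH:9]1[N:8]=[CH:2]O[NH:7]1>>N/[CH:9]=[N:8]/[CH:2]1O[NH:7]1`. In this step a carbon-nitrogen bond forms, a carbon-nitrogen bond breaks, a carbon-nitrogen single bond becomes a double bond and a carbon-nitrogen double bond becomes a single bond; the steps of its class, steps that start from one molecule, taken from a public data set and computed anew, all share this pattern of bonds between the same elements. In the steps of one class the same bonds change and the same ones share an atom; the members have at most 10 non-hydrogen atoms. The reactant `N[CH:9]1[N:8]=[CH:2]O[NH:7]1` is a five-membered ring of C9, N8, C2, the oxygen and N7, with a double bond between C2 and N8 and with the oxygen joined directly to N7. C9 is the one saturated carbon of this ring: it carries the amino group and one hydrogen, and it is bonded to both ring nitrogens. C2 carries one hydrogen beside the oxygen. N7 carries one hydrogen, and N8 carries none. In the step, the C9-N7 bond breaks and the N7-C2 bond forms, and N7 exchanges C9 for C2 as its carbon partner. The C2-N8 bond drops to a single bond, and the C9-N8 bond rises to a double bond. At the saddle point, the reacting atoms C2, N8, C9 and N7 form a ring of four atoms. The product `N/[CH:9]=[N:8]/[CH:2]1[NH:7]O1` has a new three-membered ring of C2, N7 and the oxygen; C2 bears N8 and one hydrogen outside that ring, and C9, doubly bonded to N8, bears the amino group and one hydrogen. Barriers from the minimum at the reactant end of the path, in electronic energy, in the gas phase, on geometries optimised at B3LYP-D3(BJ)/def2-SVP. The barrier of this step: 64.3 kcal/mol at M06-2X/def2-TZVP; 62.8 kcal/mol at ωB97M-V/def2-TZVP; the move, -1.5 kcal/mol. Among the 116 steps of its class computed alike the median move is -1.6 kcal/mol; between -2.4 kcal/mol and -0.6 kcal/mol lie eight of ten: this step lies inside that span. For a next step of this class computed alike, add the class's median to its barrier at M06-2X/def2-TZVP and allow 1.0 kcal/mol either way for the barrier at ωB97M-V/def2-TZVP: in the class itself that held for eight of ten or more of the steps. Taken as it is, this step's barrier at M06-2X/def2-TZVP misses the one at ωB97M-V/def2-TZVP by 1.5 kcal/mol; once the median is added the distance is 0.1 kcal/mol (the sum: 62.7 kcal/mol): within the allowance. This step is itself among the 116 steps counted.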